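The groups on the reacting atoms are read from the step as drawn: `C[C:9](=[CH2:3])[N-:2][N+:1]#[C:4]c1ccoc1>>C[C:9]1=[N:2][N:1]=[C:4](c2ccoc2)[CH2:3]1`. As drawn, from left to right, this step is a 1,5-electrocyclisation of an N-vinyl nitrile imine. On the left stands an open chain with a formal negative charge on N2 and a formal positive charge on N1. Its atoms run from C3 through C9, N2 and N1 to C4. C3 is a methylene end bearing two hydrogens. C9 carries a methyl group and is joined by a double bond to C3. C4, joined by a triple bond to N1, carries a furan ring through one of that ring's carbon atoms. On the right stands a five-membered ring of three carbon atoms and two adjacent nitrogen atoms. The one new bond is C4-C3, between the two ends of the chain, and it closes this ring. C9-C3 drops to a single bond. N2-C9 rises to a double bond. C4-N1 drops to a double bond. No bond of the reactant is gone from the drawing of the product. N2 and N1 carry no formal charge on the product side. Electronic energies in the gas phase are used throughout; a reaction energy is the difference between the reactant and the product, each at its lowest located minimum; the two levels differ in how the energy is computed, not in the structures: the geometries are those of B3LYP-D3(BJ)/def2-SVP. This step's reaction energy is -39.1 kcal/mol at B3LYP/def2-SVP and -40.7 kcal/mol at B3LYP-D3(BJ)/def2-SVP; the shift is -1.6 kcal/mol. Among the 133 steps counted for this class, shifts run from -2.1 kcal/mol to -0.7 kcal/mol in eight cases of ten, with a median of -1.5 kcal/mol; this step, one of those counted, lies inside that span. With a further step of this class in hand, take 1.5 kcal/mol off the value at B3LYP/def2-SVP, and the result estimates that step's reaction energy at B3LYP-D3(BJ)/def2-SVP, allowing 0.8 kcal/mol, that span's farthest reach from its median; that margin is on the change of level alone. Worked on this step, -39.1 kcal/mol less 1.5 kcal/mol makes -40.6 kcal/mol; the value computed at B3LYP-D3(BJ)/def2-SVP is -40.7 kcal/mol; the two values lie 0.1 kcal/mol apart, inside the margin. This step's reaction energy is better taken from ωB97M-V/def2-TZVP, which on the same geometries gives -51.6 kcal/mol.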